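In `C[C@@]1(C=O)C[C@@H:5]2[CH:6]=[N:2][C@@:9]1(C)[N:3]=[N:4]2>>C[C@@]1(C=O)C[CH:5]=[CH:6][N:2]=[C:9]1C.[N:4]#[N:3]` two bonds have to break, C9-N3 and N4-C5, and no bond forms between atoms that were apart. The rest of the work is a change of bond order. C9-N2 rises to a double bond. C5-C6 rises to a double bond, and C6-N2 drops to a single bond. N3-N4, drawn double in the reactant, rises to the triple bond of dinitrogen. In the drawing, C9 and C5 are bridgeheads joined by three two-atom bridges: N3 and N4; N2 and C6; and the carbon bearing the methyl and formyl groups with the methylene next to it. With the nitrogen pair gone, the other two bridges remain as a six-membered ring. The step drawn here, read from left to right, is a retro-Diels-Alder loss of dinitrogen from the bicyclic adduct of an azine and an alkene.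

The saddle point and the minima on both sides were optimised at B3LYP-D3(BJ)/def2-SVP in the gas phase, and every other level here is a single point on those geometries. How high is the barrier to this loss of dinitrogen? How far does that number differ from one level to another, and what happens to the energy between the two sides of the step? Barriers are counted from the reactant at its lowest located minimum; unless something else is named they are given in electronic energy, in the gas phase, at B3LYP-D3(BJ)/def2-SVP.

The step from `C[C@@]12N=C[C@@H](C[C@@]1(C)C=O)N=N2` has a barrier in electronic energy above the reactant at its lowest located minimum at B3LYP-D3(BJ)/def2-SVP in the gas phase that comes to 6.9 kcal/mol. Swapping the basis set on those geometries gives a barrier in electronic energy above the reactant at its lowest located minimum at B3LYP-D3(BJ)/6-31G(d)//B3LYP-D3(BJ)/def2-SVP in the gas phase that comes to 6.7 kcal/mol. Changing functional and basis set at once gives a barrier in electronic energy above the reactant at its lowest located minimum at M06-2X/6-311+G(d,p)//B3LYP-D3(BJ)/def2-SVP in the gas phase that comes to 9.1 kcal/mol. Back on the first basis set, a different functional gives a barrier in electronic energy above the reactant at its lowest located minimum at PBE0-D3(BJ)/def2-SVP//B3LYP-D3(BJ)/def2-SVP in the gas phase that comes to 10.3 kcal/mol. One further functional on that same basis set gives a barrier in electronic energy above the reactant at its lowest located minimum at ωB97X-D/def2-SVP//B3LYP-D3(BJ)/def2-SVP in the gas phase that comes to 11.6 kcal/mol.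

Now the far end of the step, with `CC1=NC=CC[C@@]1(C)C=O` and `N#N` as separate molecules. The calculation arrives at a reaction energy of -31.5 kcal/mol in electronic energy between the separate, relaxed molecules of the two sides at B3LYP-D3(BJ)/def2-SVP in the gas phase. The basis-set swap comes out with a reaction energy of -29.9 kcal/mol in electronic energy between the separate, relaxed molecules of the two sides at B3LYP-D3(BJ)/6-31G(d)//B3LYP-D3(BJ)/def2-SVP in the gas phase. Changing functional and basis set at once brings a reaction energy of -34.9 kcal/mol in electronic energy between the separate, relaxed molecules of the two sides at M06-2X/6-311+G(d,p)//B3LYP-D3(BJ)/def2-SVP in the gas phase. The two remaining levels come out with a reaction energy of -23.6 kcal/mol in electronic energy between the separate, relaxed molecules of the two sides at PBE0-D3(BJ)/def2-SVP//B3LYP-D3(BJ)/def2-SVP in the gas phase and a reaction energy of -29.7 kcal/mol in electronic energy between the separate, relaxed molecules of the two sides at ωB97X-D/def2-SVP//B3LYP-D3(BJ)/def2-SVP in the gas phase.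

That leaves the differences in the barrier, taken in the same order as before. For the basis-set swap, set against B3LYP-D3(BJ)/def2-SVP, B3LYP-D3(BJ)/6-31G(d)//B3LYP-D3(BJ)/def2-SVP moves the barrier, counted from the reactant at its lowest located minimum, by 0.2 kcal/mol, which counts as about the same, both in electronic energy in the gas phase. For the change of functional and basis set at once, set against B3LYP-D3(BJ)/def2-SVP, M06-2X/6-311+G(d,p)//B3LYP-D3(BJ)/def2-SVP raises the barrier, counted from the reactant at its lowest located minimum, by 2.3 kcal/mol, both in electronic energy in the gas phase. On the shared basis set, set against B3LYP-D3(BJ)/def2-SVP, PBE0-D3(BJ)/def2-SVP//B3LYP-D3(BJ)/def2-SVP raises the barrier, counted from the reactant at its lowest located minimum, by 3.4 kcal/mol, both in electronic energy in the gas phase. At the end of the row, set against B3LYP-D3(BJ)/def2-SVP, ωB97X-D/def2-SVP//B3LYP-D3(BJ)/def2-SVP raises the barrier, counted from the reactant at its lowest located minimum, by 4.8 kcal/mol, both in electronic energy in the gas phase.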